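Start at the reactant end of the path and trust only what the drawing shows. Two separate molecules stand there, and the reaction as drawn is `C/[N+:3]([O-:1])=[CH:7]/C1CC1.FC(F)(F)[C:9]#[N:5]>>C[N:3]1[O:1][C:9](C(F)(F)F)=[N:5][C@@H:7]1C1CC1`.

As drawn, from left to right, this step is a 1,3-dipolar cycloaddition of a nitrone to a cyano group.

Check the left side atom by atom. In the nitrone, N3 carries the positive formal charge and O1 the negative one. N3 also bears a methyl group and is doubly bonded to C7. C7 holds one hydrogen and a cyclopropyl group, a three-membered ring that stands unchanged on the right side. In the other molecule, C9 is triply bonded to N5 and carries the trifluoromethyl group.

Now the right side. N3, O1, C9, N5 and C7 make up one five-membered ring. C7 has four different neighbours there: N3, N5, a hydrogen and the cyclopropyl group. The methyl group stays on N3, the trifluoromethyl group on C9.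

Count what the drawing demands. Two bonds form, C7-N5 and O1-C9. Which atom meets which is plain from the labels: C7 goes to N5, O1 to C9. C7-N3 drops to a single bond. N5-C9 is drawn triple on the left and double on the right.

Distances and energies lie beyond any drawing. For those, here the level is B3LYP-D3(BJ)/def2-SVP in the gas phase, energies are told in electronic energy and a barrier is measured from the complex of the two partners, save where something else is named. The charges are IAO charges and the bond orders are of Wiberg's kind, in the IAO basis.

Look at the two pairs that must bond. What separates C7 from N5, and O1 from C9, on the climb? The point at 49% of the stretch of the path in which the bonds change has an electronic energy at B3LYP-D3(BJ)/def2-SVP in the gas phase of 12.4 kcal/mol above the complex of the two partners, with 2.24 Å for C7-N5 (bond order 0.27), 1.79 Å for O1-C9 (0.46).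

Where, then, does the transition state lie? 52% of the stretch of the path in which the bonds change lies before the transition state.

How far have the bond changes come there? Judged by how far the bond changes have come at the transition state, 38% on average (under 40% early, over 60% late), the transition state is early; the per cent of the stretch says where it lies on the way, which is another measure.

How high does it stand? The calculation gives a 12.6 kcal/mol barrier above the complex of the two partners, in electronic energy at B3LYP-D3(BJ)/def2-SVP in the gas phase. Beside it stands a 12.5 kcal/mol barrier above the complex of the two partners, in electronic energy at ωB97M-V/def2-TZVP//B3LYP-D3(BJ)/def2-SVP in the gas phase.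

The path runs in one stage.

Past the saddle point, trust the atoms again. How short do C7-N5 and O1-C9 get on the far side? The point at 98% of the stretch of the path in which the bonds change has an electronic energy at B3LYP-D3(BJ)/def2-SVP in the gas phase of 12.8 kcal/mol below the complex of the two partners, with 1.54 Å for C7-N5 (bond order 0.92), 1.38 Å for O1-C9 (1.02). From the point at 98% of that stretch the energy has 7.4 kcal/mol yet to fall to the minimum at the product end of the path. The calculation finds a -20.2 kcal/mol reaction energy between the minima at the two ends of the path, in electronic energy at B3LYP-D3(BJ)/def2-SVP in the gas phase.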